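`C[C:3](=O)[OH:7].C/[CH:1]=[CH:2]/N`

Which bonds have to be made and broken between C1, C2, C3 and O7 can be read from the labelled reaction `C[C:3](=O)[OH:7].C/[CH:1]=[CH:2]/N>>C[C:3](=O)[CH:1](C)[CH:2](N)[OH:7]`. In this step, as in every member of its class, a carbon-carbon bond forms, a carbon-oxygen bond forms, a carbon-oxygen bond breaks and a carbon-carbon double bond becomes a single bond; the members are steps that start from two molecules, all from a public data set and recomputed here. For the class it counts which bonds change and which of them share an atom, nothing else in the molecules; no member has more than 10 non-hydrogen atoms.

One molecule is acetic acid: C3 is its carboxyl carbon, carrying a methyl group, a doubly bonded oxygen and the hydroxyl oxygen O7. The other is an enamine with a trans double bond between C1 and C2, in which C1 carries a methyl group and a hydrogen, and C2 an amino group and a hydrogen. The new bond C3-C1 forms between the carboxyl carbon and the methyl-bearing alkene carbon, and the new bond O7-C2 forms between the hydroxyl oxygen and the amino-bearing alkene carbon. C3-O7 breaks, which takes the hydroxyl oxygen off the carboxyl carbon, and C2-C1 drops to a single bond. At the transition state the reacting atoms C3, C1, C2 and O7 form a ring of four atoms. In the product C3 is a ketone carbon, C1 a saturated carbon bearing the acetyl group, the methyl group and one hydrogen, and C2 a saturated carbon bearing the amino group, the hydroxyl group and one hydrogen.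

Electronic energies in the gas phase, barriers from the separated molecules; both levels on geometries from B3LYP-D3(BJ)/def2-SVP. +2.8 kcal/mol: by so much this step's barrier moves from B3LYP-D3(BJ)/def2-SVP, 38.1 kcal/mol, to ωB97M-V/def2-TZVP, 40.9 kcal/mol. Eight of ten of the 179 steps of its class computed alike show a move between +2.7 kcal/mol and +9.2 kcal/mol, with a median of +5.3 kcal/mol: this step lies inside that span. A next step of this class computed alike: its barrier at B3LYP-D3(BJ)/def2-SVP plus the class's median, give or take 3.9 kcal/mol, is what to expect at ωB97M-V/def2-TZVP: it held in eight of ten or more of these steps. If nothing is added, this step's barrier at B3LYP-D3(BJ)/def2-SVP is 2.8 kcal/mol off the one at ωB97M-V/def2-TZVP; adding the median gives 43.4 kcal/mol and leaves 2.5 kcal/mol: within the allowance. This step is itself among the 179 steps counted.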